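Look at the two molecules as drawn, and at what sits on each reacting atom: `[CH:9]#[N+:3][O-:4].O=C(c1ccco1)[CH:5]=[CH2:1]>>O=C(c1ccco1)[C@H:5]1[O:4][N:3]=[CH:9][CH2:1]1`. The step drawn here, read from left to right, is a 1,3-dipolar cycloaddition of a nitrile oxide to an alkene.

Start with the nitrile oxide, `[CH:9]#[N+:3][O-:4]`. What does C9 carry? One hydrogen, and beyond that just its triple bond to N3. There is no substituent on this carbon end at all. N3 bears the formal positive charge, and O4, attached to N3, bears the formal negative charge, which leaves the molecule neutral overall.

Now the alkene, `[CH2:1]=[CH:5]C(=O)c1ccco1`. Its carbon-carbon double bond runs between C5 and C1. C1 is a methylene end with two hydrogens. C5 has one hydrogen and a ketone carbonyl group. The carbon of that carbonyl group carries a furan ring, attached at the ring position next to the furan oxygen. Neither the carbonyl group nor the furan ring holds a labelled atom, and both stand unchanged on the right of the arrow.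

Which bonds have to change? Two bonds form. The new bond C9-C1 joins the carbon end of the nitrile oxide to the methylene end of the alkene. The new bond O4-C5 joins the oxygen end to the alkene carbon that holds the ketone. C9-N3 drops from a triple to a double bond, and C1-C5 drops to a single bond. The formal charges on N3 and O4 are absent from the drawn product.

What is new in `O=C(c1ccco1)[C@@H:5]1[CH2:1][CH:9]=[N:3][O:4]1`? A ring of five atoms, running C5, O4, N3, C9, C1 and closing back on C5. C9 now bears its hydrogen, N3 and C1. C1 is a methylene group between C9 and C5. C5 bears its hydrogen, O4, C1 and the ketone, and it is drawn as a stereocentre.

Counted from the separated molecules; in this class two molecules meet at the saddle point; all at B3LYP-D3(BJ)/def2-SVP, geometries and harmonic frequencies too, as ideal gases at 298.15 K and 1 atm each. The Gibbs free energy of activation is the electronic barrier plus the changes in zero-point energy and thermal enthalpy, plus the entropy term, which is minus the temperature times the change in entropy. In electronic energy 5.7 kcal/mol, in free energy 18.0 kcal/mol: this reaction's correction comes to +12.3 kcal/mol. Two molecules become one unit at the saddle point, so free motion turns into vibration: the entropy term alone comes to +11.8 kcal/mol. In the 1,460 reactions counted for this class the median correction is +13.2 kcal/mol, four in five from +11.6 kcal/mol to +14.5 kcal/mol; here it lies inside that range. Among these reactions a correction of +13.2 kcal/mol brought the electronic barrier to the one in free energy, within a margin of 1.6 kcal/mol, in at least four cases in five. 5.7 kcal/mol plus 13.2 kcal/mol makes 18.9 kcal/mol; computed: 18.0 kcal/mol; the gap, 0.9 kcal/mol, lies inside the margin.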